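Bonds made and broken, by atom label, read off `C[C@@:3]12C(C=O)=[C:6](C)[C@@H:5]([N:9]=[N:1]1)[N:4]=[N:2]2>>C[c:3]1c(C=O)[c:6](C)[cH:5][n:9][n:1]1.[N:4]#[N:2]`: C3-N2 and N4-C5 break, and no new link between two atoms forms.

As drawn, from left to right, this step is a retro-Diels-Alder loss of dinitrogen from the bicyclic adduct of an azine and an alkyne.

The reactant `C[C:6]1=C(C=O)[C@:3]2(C)[N:1]=[N:9][C@H:5]1[N:4]=[N:2]2` is a bicycle with bridgeheads C3 and C5, joined by three two-atom bridges: a nitrogen-nitrogen double bond N2 to N4, a second one N1 to N9, and a carbon-carbon double bond from C6 to the ring carbon that carries the formyl group. C3 bears a methyl group and is bonded to N1, N2 and the formyl-bearing carbon. C5 bears a hydrogen and is bonded to N4, N9 and C6. C6 bears the second methyl group.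

With C3-N2 and N4-C5 broken, the N2 and N4 bridge leaves as dinitrogen, `[N:4]#[N:2]`, and N2-N4 rises to a triple bond. The other product, `C[c:6]1[cH:5][n:9][n:1][c:3](C)c1C=O`, is a single six-membered ring of C3, N1, N9, C5, C6 and the formyl-bearing carbon, drawn aromatic, with N1 and N9 as adjacent ring nitrogens. C3-N1, C5-N9 and C5-C6 gain double-bond character there, and N9-N1 drops from its drawn double bond to a ring bond. Outside the ring, C3 now bears just its methyl group and C5 its hydrogen.

One level throughout, B3LYP-D3(BJ)/def2-SVP, geometries and harmonic frequencies included; 298.15 K, an ideal gas at 1 atm; in this class one molecule passes through the saddle point; each barrier is taken from the reactant at its lowest located minimum.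

From electronic to Gibbs free energy a barrier adds three changes: zero-point energy, thermal enthalpy, and entropy times minus the temperature.

This step has an electronic barrier of 1.5 kcal/mol; in free energy it stands at 0.5 kcal/mol: a correction of -1.0 kcal/mol.

-0.8 kcal/mol is the median correction over 53 of the class's steps, and -1.0 kcal/mol to -0.7 kcal/mol holds four in five of them; the step told here lies at the lower end of that range.

Once 0.8 kcal/mol was taken off, the electronic barrier came within the margin, 0.2 kcal/mol, of the barrier in free energy in at least four of five counted steps; estimate a further step likewise.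

Tried on this step: 1.5 kcal/mol with 0.8 kcal/mol taken off comes to 0.7 kcal/mol; the calculation gives 0.5 kcal/mol: 0.2 kcal/mol off, inside the margin.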